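Take the groups as drawn in `C[SiH:4](C)[CH2:1]/[CH:9]=[CH:2]/c1cc(F)cc(F)c1>>C[SiH:4](C)[C@H:2](c1cc(F)cc(F)c1)[CH:9]=[CH2:1]`. Si4 is a silicon atom that carries two methyl groups and one hydrogen, and its fourth bond goes to C1, a methylene carbon. C1 is joined to C9, a carbon with one hydrogen. C9 is joined by a double bond, drawn as the E isomer, to C2. C2 carries one hydrogen and an aryl ring: a phenyl ring with two fluorine atoms, each meta to the ring carbon bonded to C2. The silicon stands on one end of a chain of three carbons, and the aryl ring stands on the other end. One molecule goes in and one isomer comes out, with no other reagent drawn. The silicon crosses from one end of the chain to the other: Si4-C1 breaks and Si4-C2 forms. C1-C9 rises to a double bond, and C9-C2 drops to a single bond. In the product, C2 bears silicon beside its aryl ring and hydrogen and is a stereocentre, drawn with one configuration, while C1 has become the terminal methylene of a vinyl group.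

As drawn, this reaction is a 1,3-silyl shift of an allylsilane; a card (a summary in numbers, counted over reactions of one class) of that class is counted over 33 such reactions that we have computed ourselves; without exception they start from an (E)- or (Z)-3-substituted allylsilane with three hydrogens on silicon, an (E)-3-substituted allyldimethylsilane, or an (E)-crotylsilane with two hydrogens and an aryl or tert-butyl group on silicon. At ωB97M-V/def2-TZVP//B3LYP-D3(BJ)/def2-SVP in the gas phase, all energies are electronic; a barrier counts from the minimum at the reactant end of the path. 47.1 kcal/mol is the card's median barrier, and 45.4 kcal/mol to 49.9 kcal/mol holds eight of ten of its barriers. The card checks itself: one member is left out and estimated by the median of the rest, and so each in turn; the mean miss is 1.8 kcal/mol, and 76% of the members are met within two kcal/mol. Left out in its turn, this reaction is given 47.2 kcal/mol. This reaction's calculated barrier is 47.0 kcal/mol. Against the card's middle eight tenths this barrier lies inside the span. The estimate stands 0.2 kcal/mol too high, which is smaller than the 1.8 kcal/mol that the card errs by on the mean. At the saddle point, Si4-C2: between 2.29 Å and 2.40 Å in eight of ten of the card's reactions, 2.36 Å by the card's estimate, 2.41 Å in the calculation; Si4-C1: between 2.33 Å and 2.49 Å in eight of ten of the card's reactions, 2.37 Å by the card's estimate, 2.47 Å in the calculation.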